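`[CH:9]#[N+:6][CH2-:1].C[C:7]#[C:3]c1cc(F)cc(F)c1`

One position varies in this series, the carbon C3 of a triple bond, and six groups are tried on it: 3,5-difluorophenyl, acetoxymethyl, 3-fluorophenyl, 4-fluorophenyl, tert-butyl and 4-(methoxycarbonyl)phenyl. What has to be known before any number can mean something? To begin with, what the six have in common. Each reaction joins one and the same small partner, `C#[N+][CH2-]`, to a triple bond that also carries a methyl group, and the 3,5-difluorophenyl case can stand for them all: `[CH:9]#[N+:6][CH2-:1].C[C:7]#[C:3]c1cc(F)cc(F)c1>>C[C:7]1=[C:3](c2cc(F)cc(F)c2)[CH2:1][N:6]=[CH:9]1`.

Read the labels with care. In the small partner, C9 is the terminal carbon with its hydrogen, joined to the positively charged N6, and N6 also carries C1, the methylene end with the formal negative charge. In the other partner, C7 bears the methyl group and C3 bears the group that varies. Two bonds form in the same step, C9-C7 and C1-C3. C7-C3 is drawn triple in the reactant and double in the product, and so is C9-N6. The product `CC1=C(c2cc(F)cc(F)c2)CN=C1` contains a five-membered ring with one carbon-carbon double bond and one carbon-nitrogen double bond.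

Where, then, does the difference sit? Directly on C3, one of the two carbons that take up a new bond. C7 carries its methyl group in every member. By the atom attached to C3, the six fall into two groups as drawn. Four join C3 to a carbon of a benzene ring: `C[C:7]#[C:3]c1cc(F)cc(F)c1`, `C[C:7]#[C:3]c1cccc(F)c1`, `C[C:7]#[C:3]c1ccc(F)cc1` and `C[C:7]#[C:3]c1ccc(C(=O)OC)cc1`. Their rings differ in what they carry: fluorine at both meta positions, fluorine at one meta position, fluorine at the para position, and an ester group at the para position. Two join C3 to an open-chain group. In `CC#CCOC(C)=O` that is a methylene carbon bearing the oxygen of an ester group, and in `CC#CC(C)(C)C` it is a carbon bearing three methyl groups.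

How high is the climb in each member? A number needs its terms stated. Energies are given in electronic energy at ωB97M-V/def2-TZVP//B3LYP-D3(BJ)/def2-SVP in the gas phase, unless something else is named, and a barrier is counted from the complex of the two partners.

Start with one member from each group as drawn: the barrier in electronic energy above the complex of the two partners at ωB97M-V/def2-TZVP//B3LYP-D3(BJ)/def2-SVP in the gas phase for the 3,5-difluorophenyl member, 13.3 kcal/mol, is lower than that for the acetoxymethyl member, 14.5 kcal/mol. The two rings with a single fluorine come next: the barrier in electronic energy above the complex of the two partners at ωB97M-V/def2-TZVP//B3LYP-D3(BJ)/def2-SVP in the gas phase for the 3-fluorophenyl member, 13.9 kcal/mol, and that for the 4-fluorophenyl member, 14.6 kcal/mol, are about the same. What of the remaining pair, again one from each group? In the calculation, the barrier in electronic energy above the complex of the two partners at ωB97M-V/def2-TZVP//B3LYP-D3(BJ)/def2-SVP in the gas phase for the 4-(methoxycarbonyl)phenyl member, 13.5 kcal/mol, is lower than that for the tert-butyl member, 16.2 kcal/mol. Across all six, the spread comes to a range of 2.9 kcal/mol between the lowest and the highest value of the barrier in electronic energy above the complex of the two partners at ωB97M-V/def2-TZVP//B3LYP-D3(BJ)/def2-SVP in the gas phase in the series.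

A spread alone explains nothing, and a sceptic asks what else changes from member to member. One quantity at a time, then. Does the reaction energy go along with the barrier? In rising order of the reaction energy in electronic energy between the minima at the two ends of the path at ωB97M-V/def2-TZVP//B3LYP-D3(BJ)/def2-SVP in the gas phase: the acetoxymethyl member, -90.0 kcal/mol, and the 3,5-difluorophenyl member, -89.4 kcal/mol, and the 3-fluorophenyl member, -89.4 kcal/mol, and the 4-(methoxycarbonyl)phenyl member, -89.4 kcal/mol, and the 4-fluorophenyl member, -89.3 kcal/mol, about the same; the tert-butyl member, -87.7 kcal/mol.

Now the bonds themselves, and the terms for them. The bond orders are of Wiberg's kind, in the IAO basis and the charges are IAO charges, at B3LYP-D3(BJ)/def2-SVP. How far has the path come at the saddle point? The transition state is early in all six members. Does that hold in figures for the two groups as drawn? For one member of each, the two forming bonds have made 20% of their change in bond order on average at the transition state of the 3,5-difluorophenyl member, and the two forming bonds have made 20% of their change in bond order on average at the transition state of the tert-butyl member.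

An average can hide an uneven pair, so what do the two new bonds do one by one? Among the open-chain groups, C9-C7 and C1-C3 are about equally far along at the transition state of the acetoxymethyl member, and C1-C3 and C9-C7 are about equally far along at the transition state of the tert-butyl member. The two rings with a single fluorine read alike in this respect: C9-C7 and C1-C3 are about equally far along at the transition state of the 3-fluorophenyl member, and C9-C7 and C1-C3 are about equally far along at the transition state of the 4-fluorophenyl member.

How evenly the bonds change can also be put as one figure per member. For three of the ring-bearing members the calculation finds a synchronicity of 0.86 at the transition state of the 3,5-difluorophenyl member, a synchronicity of 0.88 at the transition state of the 3-fluorophenyl member and a synchronicity of 0.91 at the transition state of the 4-fluorophenyl member. The other three members have a synchronicity of 0.83 at the transition state of the 4-(methoxycarbonyl)phenyl member, a synchronicity of 0.98 at the transition state of the acetoxymethyl member and a synchronicity of 1.00 at the transition state of the tert-butyl member.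

One geometric quantity is left to test, the gap between the two carbons at the methyl-bearing end of the new ring. For the fluorinated rings the optimised structures have C9-C7 measuring 2.33 Å at the transition state of the 3,5-difluorophenyl member, C9-C7 measuring 2.34 Å at the transition state of the 3-fluorophenyl member and C9-C7 measuring 2.35 Å at the transition state of the 4-fluorophenyl member. For the ring with the ester group and the two open-chain groups they have C9-C7 measuring 2.31 Å at the transition state of the 4-(methoxycarbonyl)phenyl member, C9-C7 measuring 2.41 Å at the transition state of the acetoxymethyl member and C9-C7 measuring 2.42 Å at the transition state of the tert-butyl member.

Does the C9-C7 distance go along with the barrier?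

Among the six members, in every pair that differs in both, the lower barrier in electronic energy above the complex of the two partners at ωB97M-V/def2-TZVP//B3LYP-D3(BJ)/def2-SVP in the gas phase goes with the shorter C9-C7 distance at the transition state; in two further pairs the barrier differs though that distance does not.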